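The bonds at stake in `C=C/[CH:5]=[C:3](C(=O)OCC)\[CH:7]=[CH:2]/[CH3:9]>>C=C[CH2:5]/[C:3](C(=O)OCC)=[CH:7]\[CH:2]=[CH2:9]` are H9-C5, which forms, and H9-C9, which breaks. The step drawn here, read from left to right, is a [1,5]-sigmatropic hydrogen shift.

What else has to change in the drawing for that hydrogen to move? H9 leaves C9, a methyl carbon in the reactant, and arrives on C5, which carries the vinyl group and is joined to C3, the carbon bearing the ester group. C9-C2 rises to a double bond, C2-C7 drops to a single bond, C7-C3 rises to a double bond and C3-C5 drops to a single bond.

The saddle point between these structures and the minima on both sides were optimised at B3LYP-D3(BJ)/def2-SVP; each other level is a single point on those structures. A sceptic has to ask what the choice of level does to the barrier of this step. Which levels shift it, in which direction, and by how much?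

The setting, unless another is named: electronic energy, B3LYP-D3(BJ)/def2-SVP, the gas phase, with a barrier measured from the reactant at its lowest located minimum.

Does the number stay where it is when only the basis set is exchanged? In electronic energy in the gas phase, the change from B3LYP-D3(BJ)/def2-SVP to B3LYP-D3(BJ)/6-31G(d)//B3LYP-D3(BJ)/def2-SVP raises the barrier, counted from the reactant at its lowest located minimum, by 1.7 kcal/mol. A second exchange of basis set can be tested from the same start: in electronic energy in the gas phase, the change from B3LYP-D3(BJ)/def2-SVP to B3LYP-D3(BJ)/def2-TZVP//B3LYP-D3(BJ)/def2-SVP raises the barrier, counted from the reactant at its lowest located minimum, by 1.4 kcal/mol. Three levels remain, all with a second functional, each with a different basis set. What does the first of them do? In electronic energy in the gas phase, the change from B3LYP-D3(BJ)/def2-SVP to ωB97X-D/6-311+G(d,p)//B3LYP-D3(BJ)/def2-SVP raises the barrier, counted from the reactant at its lowest located minimum, by 3.0 kcal/mol. And the one that keeps the basis set of the geometry's level? In electronic energy in the gas phase, the change from B3LYP-D3(BJ)/def2-SVP to ωB97X-D/def2-SVP//B3LYP-D3(BJ)/def2-SVP raises the barrier, counted from the reactant at its lowest located minimum, by 1.9 kcal/mol. The third has to be checked as well: in electronic energy in the gas phase, the change from B3LYP-D3(BJ)/def2-SVP to ωB97X-D/def2-TZVP//B3LYP-D3(BJ)/def2-SVP raises the barrier, counted from the reactant at its lowest located minimum, by 3.3 kcal/mol.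

A shift by itself leaves one thing unknown: the height of the barrier at each level. How high is it? Keeping the structures of the saddle point and of the minima on both sides as B3LYP-D3(BJ)/def2-SVP gave them, the barrier in electronic energy above the reactant at its lowest located minimum in the gas phase is 37.8 kcal/mol at B3LYP-D3(BJ)/def2-SVP, 39.5 kcal/mol at B3LYP-D3(BJ)/6-31G(d), 39.2 kcal/mol at B3LYP-D3(BJ)/def2-TZVP, 40.8 kcal/mol at ωB97X-D/6-311+G(d,p), 39.7 kcal/mol at ωB97X-D/def2-SVP and 41.1 kcal/mol at ωB97X-D/def2-TZVP.

A barrier leaves a further thing open: how far apart do reactant and product lie, and how much does that gap depend on the level? The calculation has a 4.2 kcal/mol reaction energy between the reactant and the product, each at its lowest located minimum, in electronic energy at B3LYP-D3(BJ)/def2-SVP in the gas phase. Next stands a 4.8 kcal/mol reaction energy between the reactant and the product, each at its lowest located minimum, in electronic energy at B3LYP-D3(BJ)/6-31G(d)//B3LYP-D3(BJ)/def2-SVP in the gas phase, and then comes a 4.1 kcal/mol reaction energy between the reactant and the product, each at its lowest located minimum, in electronic energy at B3LYP-D3(BJ)/def2-TZVP//B3LYP-D3(BJ)/def2-SVP in the gas phase. The second functional brings a 3.7 kcal/mol reaction energy between the reactant and the product, each at its lowest located minimum, in electronic energy at ωB97X-D/6-311+G(d,p)//B3LYP-D3(BJ)/def2-SVP in the gas phase. Beside that stands a 4.0 kcal/mol reaction energy between the reactant and the product, each at its lowest located minimum, in electronic energy at ωB97X-D/def2-SVP//B3LYP-D3(BJ)/def2-SVP in the gas phase. The remaining level gives a 3.7 kcal/mol reaction energy between the reactant and the product, each at its lowest located minimum, in electronic energy at ωB97X-D/def2-TZVP//B3LYP-D3(BJ)/def2-SVP in the gas phase.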